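I start from the drawing: `O=[C:4]=[N:8][CH2:2][C:1](=O)O>>O=[C:4]1[N:8]([C:1](=O)O)[CH2:2]1`.

The forecaster pictured a ring closing and a group moving in one and the same step. Now I read the atoms myself. On the left, C4 is the central carbon of the isocyanate, doubly bonded to oxygen and to N8. N8 carries the methylene carbon C2. C2 carries the carboxyl carbon C1. On the right, C2, C4 and N8 make a three-membered ring. C4 keeps its carbonyl oxygen, and the carboxyl group stands on N8. Two bonds form: C2-C4 and C1-N8. One bond breaks: C2-C1. N8-C4 drops to a single bond. The reacting atoms C1, C2, C4 and N8 form a ring of four atoms at the transition state.

Back to the forecast. The forecaster reasoned that the carboxyl group would shift from C2 to N8 as the ring closed. It argued that the new ring and the loss of the cumulated double bonds should make the step strongly uphill. It concluded that the transition state should be late and should resemble the product. The forecaster judged the carboxyl group a poor migrating group. It reasoned that the electron-withdrawing carbonyl would leave the carbon poor at supporting a bridged arrangement. The forecaster thought the isocyanate nitrogen a weak nucleophile. It expected no help from a lone pair and none from conjugation. From all this the forecaster guessed a figure for the barrier. The forecaster pictured C1 bridging C2 and N8 with both partial bonds long. Since the state would be late, C1-N8 should already be somewhat shorter than C2-C1. The forecaster guessed a figure for each of these two lengths.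

Now the calculation. I fix the terms. The level is ωB97M-V/def2-TZVP//B3LYP-D3(BJ)/def2-SVP in the gas phase and the energies are given in electronic energy, unless something else is named; a barrier is counted from the minimum at the reactant end of the path. How high is the climb? With the saddle point and the minima on both sides kept as optimised at B3LYP-D3(BJ)/def2-SVP, the barrier in electronic energy above the minimum at the reactant end of the path in the gas phase comes to 95.6 kcal/mol at B3LYP-D3(BJ)/def2-SVP, 91.8 kcal/mol at M06-2X/def2-TZVP and 92.1 kcal/mol at ωB97M-V/def2-TZVP. The blind forecast of 75.0 kcal/mol for the barrier in electronic energy above the minimum at the reactant end of the path at ωB97M-V/def2-TZVP//B3LYP-D3(BJ)/def2-SVP in the gas phase lies 17.1 kcal/mol under the calculated value.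

What does the whole step cost? Next comes a reaction energy in electronic energy between the minima at the two ends of the path at ωB97M-V/def2-TZVP//B3LYP-D3(BJ)/def2-SVP in the gas phase that comes to 33.6 kcal/mol. How many stages does the path have? The path has a single stage.

Now the geometry. I take the ring bond: C2-C4 at 1.50 Å at the product end of the path, and next to it C2-C4 at 1.56 Å at the transition state.

The closing bond to nitrogen is my next question. I anchor it at C1-N8 at 1.39 Å at the product end of the path, and then comes C1-N8 at 1.65 Å at the transition state. The forecast of 1.95 Å for C1-N8 is 0.30 Å longer than the calculated value.

Now the breaking bond. I start from C2-C1 at 1.53 Å at the reactant end of the path, and then comes C2-C1 at 1.73 Å at the transition state. The forecast of 2.05 Å for C2-C1 is 0.32 Å longer than the calculated value.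

Lengths alone leave me short of an answer, so I turn to the electrons. Bond orders are Wiberg bond orders in the IAO basis and charges are IAO charges, at B3LYP-D3(BJ)/def2-SVP. How far has each bond come? The ring closure shows a C2-C4 bond order of 0.73 at the transition state. The bond to nitrogen shows a C1-N8 bond order of 0.57. The breaking bond shows a C2-C1 bond order of 0.55. The isocyanate bond stands at an N8-C4 bond order of 1.38. The bond order of C1-N8 at the transition state, 0.57, is smaller than that of C2-C4, 0.73.

I check two atoms at both places. On nitrogen I read -0.32 e on N8 at the reactant end of the path, and then -0.25 e on N8 at the transition state. On the carboxyl carbon I read 0.52 e on C1 at the reactant end of the path, and then 0.58 e on C1 at the transition state.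

Now the sequence. Along the path C1-N8 lags behind C2-C4, and along the path C2-C1 lags behind C2-C4.

I commit to the progress figures, bond by bond. C2-C4 has covered 79% of the way to its product bond order at the transition state. Then C1-N8 has covered 54% of the way to its product bond order. Then C2-C1 has covered 43% of the way to its product bond order. On average the three forming and breaking bonds stand at 59% of their change in bond order. The blind forecast that the transition state would be late does not hold: this is a central transition state.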